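A: Start from the drawing, `C=[CH:1][N:6](C(O)[C:4](O)=[O:5])[NH2:9]`. N6 carries three things: the vinyl group through C1, the amino nitrogen N9, and a carbinol carbon that bears a hydroxyl group. That carbinol carbon is joined to C4, the carbon of the carboxylic acid group, whose carbonyl oxygen is O5. H9 sits on N9.

B: And the product?

A: `[H]/[N:9]=[N:6]/C(O)[C:4](O)([OH:5])[CH:1]=C`. The vinyl group now hangs on C4, the former H9 sits on O5, and the two nitrogens are drawn with a double bond. Two bonds form, C4-C1 and O5-H9. Two bonds break, N6-C1 and N9-H9. N6-N9 rises to a double bond and C4-O5 drops to a single bond. The reacting atoms close a ring of six atoms at the transition state.

B: What would one expect from the drawing alone?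

A: The forecaster reasoned that handing the hydrogen to the carbonyl oxygen creates the push that expels the vinyl carbon. It thought that a hydrogen moves readily between two nearby atoms, whereas the heavy atoms should need larger displacements. The N-H bond was therefore expected to change ahead of the nitrogen-carbon bond. The forecaster pictured one transition state on a path that would run in two stages, hydrogen passage and then vinyl swing. The forecaster judged that the heavy-atom motion should place the transition state midway. For the height, the forecaster argued that a strong bond to an unsaturated carbon and a reluctant carbonyl carbon should cost energy, and that the diazene and the new carbon-carbon bond would pay some of it back.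

B: Then walk the path. Conventions, please.

A: On energies, unless something else is named, an energy here is an electronic energy at B3LYP-D3(BJ)/def2-SVP in the gas phase, and a barrier is counted from the minimum at the reactant end of the path. On bonding, bond orders are Wiberg bond orders in the IAO basis.

B: Where do the vinyl carbon and the hydrogen stand partway up the climb?

A: Look at C1 between its two partners and at H9 on N9: at 48% of the stretch of the path in which the bonds change the electronic energy at B3LYP-D3(BJ)/def2-SVP in the gas phase is 72.3 kcal/mol above the minimum at the reactant end of the path, with C4-C1 at 2.04 Å (bond order 0.29), O5-H9 at 1.80 Å (0.08), N6-C1 at 2.02 Å (0.55), N9-H9 at 1.04 Å (0.81).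

B: Where is the top?

A: As computed, the transition state lies at 62% of the stretch of the path in which the bonds change. On its position: the blind forecast that the transition state would be central holds: judged by how far the bond changes have come, the transition state is central.

B: Now look beyond the top, again at all four contacts.

A: There, at 75% of the stretch of the path in which the bonds change the electronic energy at B3LYP-D3(BJ)/def2-SVP in the gas phase is 72.8 kcal/mol above the minimum at the reactant end of the path, with C4-C1 at 1.73 Å (bond order 0.77), O5-H9 at 1.53 Å (0.23), N6-C1 at 2.21 Å (0.16), N9-H9 at 1.13 Å (0.65).

B: What about the two bonds to H9 relative to each other?

A: Along the path N9-H9 and O5-H9 change together. In detail, N9-H9 is half changed at 83% of the stretch of the path in which the bonds change.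

B: And the nitrogen-carbon bond?

A: For comparison, N6-C1 is half changed at 47% of that stretch. Regarding the sequence, the blind forecast that N9-H9 would change before N6-C1 along the path does not hold: along the path N6-C1 changes before N9-H9.

B: Does the profile break into parts?

A: The forecast that the path would run in two stages does not hold: the path has a single stage.

B: How high is the climb?

A: The path's own top corresponds to a barrier of 77.9 kcal/mol in electronic energy above the minimum at the reactant end of the path at B3LYP-D3(BJ)/def2-SVP in the gas phase. A single-point energy on the same geometries yields a barrier of 81.3 kcal/mol in electronic energy above the minimum at the reactant end of the path at ωB97M-V/def2-TZVP//B3LYP-D3(BJ)/def2-SVP in the gas phase.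

B: And the estimate of the height?

A: For the height, the blind forecast of 34.0 kcal/mol for the barrier in electronic energy above the minimum at the reactant end of the path at B3LYP-D3(BJ)/def2-SVP in the gas phase lies 43.9 kcal/mol under the calculated value.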